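Which atoms change partners in this step, and what sits at each of them?

Take the drawing first: `C/[N:9]=[C:7](\c1ccc(F)cc1)[O:4][c:5]1ccccc1>>C[N:9]([C:7](c1ccc(F)cc1)=[O:4])[c:5]1ccccc1`.

The step drawn here, read from left to right, is a Chapman rearrangement.

On the left stands an aryl imidate. C7 carries a phenyl ring with a fluorine para to C7, and it is bonded to both heteroatoms: by a double bond to N9 and by a single bond to O4. N9 bears a methyl group as its one further substituent. O4 bridges C7 and C5, and C5 is a ring carbon of a phenyl group with no substituent of its own. Read along the chain, the reacting atoms run C5, O4, C7, N9, with C5 and N9 at its two ends. On the right stands an amide, in which three single bonds join N9 to the methyl carbon, to C7 and to C5.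

C5-O4 breaks and C5-N9 forms: C5 passes from O4 to N9 and takes its phenyl ring with it. O4-C7 rises to a double bond, the carbonyl group of the amide. C7-N9 drops to a single bond. Reactant and product are isomers.

As its zero a barrier has the reactant at its lowest located minimum; one level serves throughout, B3LYP-D3(BJ)/def2-SVP, and the energies are electronic; the geometries are those optimised in the gas phase, and a solvent model enters by single-point energies on them.

This step's barrier stands at 39.4 kcal/mol in the gas phase and at 38.6 kcal/mol in a conductor-like polarizable continuum model of toluene, a shift of -0.8 kcal/mol with the change of medium.

Looking at all 151 counted steps of this class, the same change of medium shifts the barrier by -1.1 kcal/mol in the median, and by -1.9 kcal/mol to -0.6 kcal/mol in eight of ten; this step belongs to those counted and lies within that span.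

Where a further step of this class comes in, its barrier in the gas phase less 1.1 kcal/mol stands for the one in the conductor-like model of toluene, plus or minus 0.8 kcal/mol, the farthest that the span runs from its median; no error of a continuum model is in that margin, only the spread of the shift; more than half of the median shift is margin here (0.8 kcal/mol of 1.1 kcal/mol): the direction carries to a further step, the size much less so.

For the step at hand, 39.4 kcal/mol less 1.1 kcal/mol gives 38.3 kcal/mol, and the calculation in the conductor-like model of toluene has 38.6 kcal/mol, so that 0.3 kcal/mol lies between the two, inside the margin; had nothing been taken off, 0.8 kcal/mol would lie between the two.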